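`C=[C:8]=[N:3]C.O=[C:5](O)[OH:7]`

Let us begin at the left of the board with the opening step and name what changes in it: in step 1 N3-C5 and C8-O7 form and C5-O7 breaks. The two reactants are `C=C=NC`, written with labels as `C=[C:8]=[N:3]C`, and `O=C(O)O`, written with labels as `O=[C:5]([OH:4])[OH:7]`. In the nitrogen compound C8 is the middle carbon of a cumulated pair of double bonds. It has a terminal methylene group on one side and N3 on the other, and N3 bears a methyl group. In the acid C5 bears one doubly bonded oxygen and two hydroxyl groups, whose oxygens are O4 and O7.

What does this leave behind? A single molecule, `C=C(O)N(C)C(=O)O`, written with labels as `C=[C:8]([N:3](C)[C:5](=O)[OH:4])[OH:7]`. We compare the drawings. N3 has three single bonds in the product: to its methyl group, to C8 and to C5. The hydroxyl group of O7 sits on C8, where the reactant had none. C5 has one hydroxyl group, that of O4, beside its doubly bonded oxygen. N3-C8 drops to a single bond. The methylene group on C8 is drawn with its double bond on both sides of the arrow. What we have, then, is the nitrogen-carbon double bond of one reactant taking up the two ends of a carbon-oxygen single bond of its partner: the carbon end on nitrogen, the hydroxyl end on carbon.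

Four atoms change their neighbours, N3, C5, O7 and C8, and at the saddle point the reacting atoms form a ring of four atoms. How far has each bond of that ring come? We fix our yardsticks: the bond orders are of Wiberg's kind, in the IAO basis and the charges are IAO charges, at B3LYP-D3(BJ)/def2-SVP on the data set's geometries. In that picture we see lengths of 1.60 Å for N3-C5 and 1.93 Å for C8-O7 and 1.64 Å for C5-O7 at the saddle point of step 1. The two new bonds come out as N3-C5 with a bond order of 0.68 and C8-O7 with a bond order of 0.36. The bond that breaks appears as C5-O7 with a bond order of 0.59, and beside it stands N3-C8 with a bond order of 1.57.

How high does this ring of four sit?

At B3LYP-D3/TZVP in the gas phase, all energies are electronic energies, without zero-point or thermal corrections; a barrier counts from the side before its step, each molecule optimised on its own. The RGD1 data set reports no path followed from any of these saddle points at a DFT level: it tied each to its reaction by a trained classifier; the energies, at B3LYP-D3/TZVP, are the set's; the bond orders and charges, at B3LYP-D3(BJ)/def2-SVP on its geometries, are ours.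

For the climb we get a barrier of 37.2 kcal/mol for step 1. Across the arrow the calculation finds a reaction energy of -31.3 kcal/mol for step 1.

Before we draw the next arrow, the board needs a word on the labels.

The labels are carried from one step into the next, so that an atom has one label throughout. Where a molecule has several like atoms, which of them gets the label is our convention, no finding.

With that said, we turn to the second step: in step 2 C8-O4 forms and N3-C8 and C5-O4 break. Its reactant is the molecule we have just drawn, `C=[C:8]([OH:7])[N:3](C)[C:5](=O)[OH:4]`. There C5 bears the hydroxyl group of O4, and N3 sits between C5 and C8. The products are `CN=C=O`, written with labels as `C[N:3]=[C:5]=O`, and `C=C(O)O`, written with labels as `C=[C:8]([OH:4])[OH:7]`. One molecule stands on the left, two on the right. In the nitrogen product N3 has its methyl group and a double bond to C5, and C5 has a double bond to oxygen on its other side. N3-C5 rises to a double bond. In the other product C8 bears two hydroxyl groups, those of O4 and O7, and its methylene double bond. The hydroxyl group of O4 sits on C5 in the reactant and on C8 in the product.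

Here too four atoms change neighbours, C8, O4, C5 and N3, and the reacting atoms form a ring of four atoms at the saddle point. Where do the changing bonds stand in that picture? We see lengths of 1.75 Å for C8-O4 and 1.94 Å for N3-C8 and 1.55 Å for C5-O4 at the saddle point of step 2. The new bond comes out as C8-O4 with a bond order of 0.49. The two that break come out as N3-C8 with a bond order of 0.40 and C5-O4 with a bond order of 0.67, and beside them stands N3-C5 with a bond order of 1.41.

And the height of this ring? The calculation gives a barrier of 74.6 kcal/mol for step 2. The two sides of the arrow are set apart by a reaction energy of 25.1 kcal/mol for step 2. In the other direction we have a reverse barrier of 49.5 kcal/mol for step 2.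

From the first structure to the last, by the labels: N3-C5, C8-O7 and C8-O4 are there at the end and were not at the start; C5-O7, N3-C8 and C5-O4 were there at the start and are not at the end.

Both arrows are on the board, and we lay their energies end to end.

This chain is our joining of separate entries of the data set: one entry's product is the next entry's reactant, and its energies in the two entries agree within 0.05 kcal/mol. Whether a molecule would take this road is not something that the numbers say.

Laid out this way, we have the saddle point of step 1 lying 37.2 kcal/mol above the starting molecules. Next comes the product of step 1 lying 31.3 kcal/mol below the starting molecules. We stand on that molecule and look to both sides: from the product of step 1 it is 68.5 kcal/mol back over step 1's saddle point and 74.6 kcal/mol on over step 2's: the way back is the lower one. On the top of the drawing: the saddle point of step 2, 43.3 kcal/mol above the starting molecules, is the highest point of this chain. On the two steps side by side: judged by electronic energy, step 2 is the slowest step of this chain: its barrier, 74.6 kcal/mol, is the largest, and it is also the largest rise to any later saddle point. The bookkeeping for that saddle point: step 2's barrier, 74.6 kcal/mol, is counted from the product of step 1, which lies 31.3 kcal/mol below the starting molecules: so the saddle point of step 2 lies 43.3 kcal/mol above the starting molecules. And for the two products on the right of the board: the end of this chain lies 6.2 kcal/mol below the starting molecules.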